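The bonds to be made and broken can be read off the atom labels in `CC(=O)N(C)[C:1]1=[C:7](Cl)[C:2](=[O:3])[C:8](=[O:4])[O:10]1>>CC(=O)N(C)[C:1]([C:7](Cl)=[C:2]=[O:3])=[O:10].[C-:8]#[O+:4]`. The step drawn here, read from left to right, is a loss of carbon monoxide from a furan-2,3-dione to an alpha-oxoketene. Two bonds break: O10-C8 and C8-C2. No new pair of atoms gets joined as drawn, and every other change lies between atoms that are already bonded in the reactant. The reactant is a five-membered ring of C1, C7, C2, C8 and O10, with O10 as the one ring atom that is not carbon. The two ring carbonyl carbons, C2 and C8, are neighbours. C8 carries O4, and its two ring neighbours are O10 and C2. C2 is a ketone carbon bearing O3, and its other ring neighbour is C7. C7 bears the chlorine and is joined to C1 by the ring's carbon-carbon double bond. C1 stands between C7 and O10 and carries a nitrogen, which in turn bears a methyl group and an acetyl group. C8 and O4 leave as carbon monoxide, and C8-O4 rises to a triple bond. In the remaining fragment the ring is open. O10-C1 rises to a double bond, C7-C1 drops to a single bond, and C2-C7 rises to a double bond. C1 is now a carbonyl carbon, the nitrogen bears two acyl groups, and the new ketene unit runs from C7 through C2 to O3, with the chlorine on C7. Both barriers are electronic energies in the gas phase, counted from the reactant at its lowest located minimum, on geometries from B3LYP-D3(BJ)/def2-SVP. 28.3 kcal/mol at B3LYP-D3(BJ)/def2-SVP, 24.9 kcal/mol at B3LYP-D3(BJ)/def2-TZVP: this step's barrier moves by -3.4 kcal/mol between the two. Its class, 219 steps computed alike, has a median of -3.4 kcal/mol for that change, with eight of ten from -4.3 kcal/mol to -2.9 kcal/mol: this step lies inside that span. Add the class's median to a barrier at B3LYP-D3(BJ)/def2-SVP: in eight of ten or more of these steps the sum lay within 0.9 kcal/mol of the barrier at B3LYP-D3(BJ)/def2-TZVP; on a next step of the class allow for as much. For this step the sum is 24.9 kcal/mol and the barrier at B3LYP-D3(BJ)/def2-TZVP 24.9 kcal/mol: 0.0 kcal/mol apart, within the allowance.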